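`CC(=O)OC[C:6]1=[CH:4][C@H:1](C)[S:9](=O)(=O)[CH2:2]1>>CC(=O)OC[C:6](/[CH:4]=[CH:1]/C)=[CH2:2].O=[S:9]=O`

`C[C@H:1]1[CH:4]=[C:6](C2CCC2)[CH2:2][S:9]1(=O)=O>>C/[CH:1]=[CH:4]/[C:6](C1CCC1)=[CH2:2].O=[S:9]=O`

The pair shown is made of two reactions of a single class: from left to right as drawn, a cheletropic loss of sulfur dioxide from a 3-sulfolene to a diene each time.

One group separates the two structures: the acetoxymethyl member carries an acetoxymethyl group at C6, and the cyclobutyl member carries a cyclobutyl ring there. The left-hand side of each reaction is a single molecule, a five-membered ring with sulfur as its one heteroatom. In that ring S9 is bonded to C1 and to C2, C1 is bonded to C4, C4 is double-bonded to C6, and C6 is bonded to C2, with two oxygens on S9. The right-hand side holds two molecules, an open-chain diene and sulfur dioxide. The bond changes are the same for both members. C1-S9 and C2-S9 break, so the ring is gone and S9 stands apart with its two oxygens. C1-C4 rises to a double bond, C6-C2 rises to a double bond, and C4-C6 drops to a single bond. The varied group stands on C6 on both sides, directly on an atom whose bonds change: on the left C6 is a ring carbon double-bonded to C4, and on the right it is an inner carbon of the diene, double-bonded to C2. Relative to the two bonds that break, C6 is next to C2 and two bonds from C1.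

The structures of reactants and products were optimised once, in the gas phase, and both media use them; lower means more negative or less positive, and a lower member is named only where the two differ by more than 1.0 kcal/mol; right-hand side less left-hand side, taken between the separate, relaxed molecules of the two sides: that is either member's reaction energy; only the medium changes; the reaction energies stay electronic and at B3LYP-D3(BJ)/def2-SVP.

The acetoxymethyl member has a reaction energy of 8.8 kcal/mol in the gas phase, the cyclobutyl member one of 10.0 kcal/mol; the two differ by 1.2 kcal/mol, with the acetoxymethyl member the lower.

In a conductor-like polarizable continuum model of toluene, 10.6 kcal/mol is computed as the reaction energy of the acetoxymethyl member, 11.8 kcal/mol as that of the cyclobutyl member: the acetoxymethyl member is lower in reaction energy by 1.2 kcal/mol.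

Run the cyclobutyl member's reaction forwards and the acetoxymethyl member's backwards, on paper: the energy of that exchange is the cyclobutyl member's reaction energy less the acetoxymethyl member's.

The step from the gas phase to the conductor-like model of toluene changes the reaction energy of the acetoxymethyl member by +1.8 kcal/mol and that of the cyclobutyl member by +1.8 kcal/mol; the difference is +1.2 kcal/mol both times: unchanged to the tenth.

For 365 pairs from 285 reactions of the class, 0.2 kcal/mol is the median size of a difference's change, 1.7 kcal/mol that of a reaction energy's shift; in eight pairs out of ten the change is 0.5 kcal/mol or less; of 269 pairs with a lower member in the gas phase, that member is still the lower in the conductor-like model of toluene in 262, the other one in none, and the call is too close in 7; that count includes this pair.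

For one more pair from the class, the difference in the gas phase is kept as the estimate in the conductor-like model of toluene, with 0.5 kcal/mol either way covering eight cases out of ten; the lower member stays the lower in 262 of 269 pairs that can be ranked; for a single reaction energy the median shift is 1.7 kcal/mol, two times the difference's 0.2 kcal/mol or more; what is measured is the change of medium, not the error of the continuum model.

In this pair the difference is the same to the tenth at both settings, within the rule's 0.5 kcal/mol; and the acetoxymethyl member keeps the lower reaction energy from the gas phase to the conductor-like model of toluene.

How often such an estimate holds was counted on some computed cases of the class; for further cases it may hold less often.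

The gas-phase reaction energies are better taken from ωB97M-V/def2-TZVP, which on the same geometries gives +17.7 kcal/mol for the acetoxymethyl member and +18.8 kcal/mol for the cyclobutyl member.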